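Start with what sits around the reacting atoms in `NC(=O)[C@H]1C[C@H:4]2[CH:8]=[CH:7][C@@H:6]1[C:5](=O)[O:3]2`: C6 bears C5, the carbonyl carbon of a ring ester, and the ring carbon next to C6 bears a primary amide group. C4 bears the ester oxygen O3 and a ring methylene group, and C7 and C8, joined by a double bond, link C4 to C6. Three two-atom bridges span the two bridgehead carbons: the alkene, the ester, and the link made of the methylene group and the amide-bearing carbon. The whole step as drawn is `NC(=O)[C@H]1C[C@H:4]2[CH:8]=[CH:7][C@@H:6]1[C:5](=O)[O:3]2>>O=[C:5]=[O:3].NC(=O)[C@H]1C[CH:4]=[CH:8][CH:7]=[CH:6]1`. As drawn, from left to right, this step is a retro-Diels-Alder loss of carbon dioxide from the bicyclic adduct of a 2-pyrone and an alkene. The C6-C5 bond breaks and the C4-O3 bond breaks, which cuts the ester bridge out of the bicycle. O3-C5 rises to a double bond, and C5 with its two oxygens leaves as carbon dioxide, `O=C=O`. In the ring that stays, `NC(=O)[C@@H]1[CH:6]=[CH:7][CH:8]=[CH:4]C1`, C6-C7 rises to a double bond, C8-C4 rises to a double bond, and C7-C8 drops to a single bond. C4 now bears its hydrogen and the methylene group, and C6 bears its hydrogen and the amide-bearing carbon. One level throughout, B3LYP-D3(BJ)/def2-SVP, gas phase, geometries and harmonic frequencies included; in this class one molecule passes through the saddle point; each barrier is taken from the reactant at its lowest located minimum. No vibration is ever at rest; what all of them keep at absolute zero is the zero-point energy, and its change enters the barrier. -2.6 kcal/mol: that is the correction of this step, whose barrier is 30.4 kcal/mol in electronic energy and 27.8 kcal/mol with zero-point energy. Among 413 steps of this class the correction runs from -2.7 kcal/mol to -2.4 kcal/mol in four cases of five, with -2.6 kcal/mol as its median; the step told here lies inside that range. For a further step of the class: its electronic barrier less 2.6 kcal/mol, margin 0.2 kcal/mol: enough in at least four of five counted steps. Here: 30.4 kcal/mol less 2.6 kcal/mol leaves 27.8 kcal/mol, against 27.8 kcal/mol computed: 0.0 kcal/mol apart, inside the margin. On the same geometries the more reliable ωB97M-V/def2-TZVP gives this step an electronic barrier of 37.4 kcal/mol.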